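Frontier orbital energies open the reading of the reaction `C[CH:1]=[N+:2]=[N-:3].c1ccc(N=[C:5]=[S:8])cc1>>C[C@@H:1]1[N:2]=[N:3][S:8]/[C:5]1=N\c1ccccc1`. As drawn, from left to right, this step is a 1,3-dipolar cycloaddition of a diazo compound to an isothiocyanate. Partner A is `C[CH:1]=[N+:2]=[N-:3]`, which bears C1, N2 and N3, and partner B is `[S:8]=[C:5]=Nc1ccccc1`, which bears C5 and S8. The orbital ladder starts with the HOMO of partner A at -5.7 eV at B3LYP-D3(BJ)/def2-SVP and the LUMO of partner A at -1.2 eV at B3LYP-D3(BJ)/def2-SVP. Beside these stand the HOMO of partner B at -6.4 eV at B3LYP-D3(BJ)/def2-SVP and the LUMO of partner B at -1.4 eV at B3LYP-D3(BJ)/def2-SVP. Two pairings of an occupied with an empty orbital are open here, and the question is which of them lies closer in energy. The gap from the HOMO of partner B to the LUMO of partner A at B3LYP-D3(BJ)/def2-SVP, 5.2 eV, is larger than the gap from the HOMO of partner A to the LUMO of partner B at B3LYP-D3(BJ)/def2-SVP, 4.3 eV.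

The drawn structures say what has to happen. In partner A, C1 bears a methyl group and one hydrogen, N2 carries a formal positive charge and N3 a formal negative charge. In partner B, C5 is doubly bonded to S8 and also to the nitrogen that bears the phenyl group. Two bonds form: C1-C5 joins the two carbons, and N3-S8 joins the terminal nitrogen to sulfur. C1-N2 drops to a single bond, and C5-S8 drops to a single bond. The product is a five-membered ring with two adjacent nitrogens, and the nitrogen with the phenyl group stays outside that ring, doubly bonded to it. Do the two new bonds arise in a single passage, or does an intermediate lie between the ends? How long are they at the saddle point?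

The optimised saddle point has lengths of 2.07 Å for C1-C5 and 2.85 Å for N3-S8 at the transition state. For comparison, the finished ring carries C1-C5 at 1.53 Å at the product end of the path and N3-S8 at 1.87 Å. The charges are IAO charges and the bond orders are of Wiberg's kind, in the IAO basis, at B3LYP-D3(BJ)/def2-SVP. How far has each new bond come, then? C1-C5 has made 43% of its change in bond order at the transition state, and N3-S8 has made 17% of its change in bond order. At the transition state, C1-C5 is further along than N3-S8. As for the sequence along the path, along the path C1-C5 changes before N3-S8. The two bonds that lose order stand at a bond order of 1.23 for C1-N2 at the transition state and a bond order of 1.62 for C5-S8. The path runs in one stage, and the saddle point is early. Which partner gives electrons on the way to this point? Partner A has given up 0.33 e of charge at the transition state, and partner B has taken up 0.33 e of charge at the transition state.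

How high is the climb? Unless the sentence names something else, read every energy as electronic energy at ωB97M-V/def2-TZVP on geometries from B3LYP-D3(BJ)/def2-SVP in the gas phase and every barrier as measured from the complex of the two partners. The calculation gives a barrier of 16.2 kcal/mol at ωB97M-V/def2-TZVP//B3LYP-D3(BJ)/def2-SVP in the gas phase, in electronic energy, above the complex of the two partners. What does it cost to bend each partner into its shape at the saddle point, and what comes back from their contact? The 9.5 kcal/mol of electronic energy to distort partner A, the 19.7 kcal/mol of electronic energy to distort partner B and the electronic interaction energy of -19.6 kcal/mol between them add up to the barrier of 9.6 kcal/mol in electronic energy above the separated molecules at B3LYP-D3(BJ)/def2-SVP in the gas phase. Where does the step end? The closed ring lies at a reaction energy of -15.5 kcal/mol at ωB97M-V/def2-TZVP//B3LYP-D3(BJ)/def2-SVP in the gas phase, in electronic energy, between the minima at the two ends of the path.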